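Could you take me through this step, from the structures to the height of its barrier and the lengths of the two new bonds at the transition state: `N1(C(/[CH:7]=[CH:3]/c2c(-c3ccccc3)n(c3c2cccc3)C)=O)CCc2c(cc(OC)c(c2)OC)C1.[CH:5]1=[CH:2][CH:6]=[CH:4]C1>>C([C@H:7]1[C@@H:5]2[CH:2]=[CH:6][C@@H:4](C2)[C@@H:3]1c1c(-c2ccccc2)n(c2c1cccc2)C)(=O)N1CCc2cc(c(OC)cc2C1)OC`?

The forecaster's first thought was that the cyclopentadiene should be very reactive because it is locked in the required shape, and that the substrate should be a poor partner. The forecaster had the structures, the bonds that change, the method and what was asked, and no number. The drawing shows a Diels-Alder reaction.

Let us read the drawing together. The substrate has its alkene between C7 and C3. C7 bears the amide carbonyl and C3 bears the indole ring. The cyclopentadiene offers C4 and C5, the two ring carbons beside its methylene group, with C6 and C2 between them. Two bonds form, C3-C4 and C7-C5. In the product, C7-C3, C4-C6 and C2-C5 are drawn single and C6-C2 is drawn double.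

The forecaster reasoned that the tertiary amide should be a much weaker acceptor than an ester or ketone. It reasoned that the indole should push electron density into the alkene and raise the energy of the acceptor orbital. It expected the step to sacrifice the extended conjugation of the indole with the alkene and amide. All of this should put the barrier above that of a simple acrylamide. The forecaster assumed that contact between the large aromatic surfaces would offset part of this.

The two forming bonds came next. The forecaster argued that the amide should favour earlier bonding at C3. It reasoned that the indole should favour earlier bonding at C7 and should keep the diene away from C3. The forecaster judged that with so weak an acceptor the indole should slightly outweigh the amide. It expected a nearly synchronous transition state, with C7-C5 marginally shorter than C3-C4.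

Now to the calculation. OrbMol v2 (a neural network potential) gave energies and coordinates. The potential was fitted to ωB97M-V with def2-TZVPD. Energies and geometries both include a correction from a small network trained on similar steps at the potential's target DFT level. Counting starts at the separate molecules, with gas-phase electronic energy.

The reactants face a barrier of 14.3 kcal/mol. The blind forecast of 18.0 kcal/mol for the barrier turned out 3.7 kcal/mol too high. For the step as a whole, the calculation gives an energy change of -27.8 kcal/mol between the isolated, relaxed molecules of the two sides. The barrier comes from one starting conformer.

Next we look inside the saddle point. Charges and Wiberg bond orders stem from GFN2-xTB. The two forming bonds appear as C3-C4 with a bond order of 0.33 in the transition state and C7-C5 with a bond order of 0.32. The alkene of the substrate appears as C7-C3 with a bond order of 1.43. Around the ring of the cyclopentadiene stand C4-C6 with a bond order of 1.45, C6-C2 with a bond order of 1.41 and C2-C5 with a bond order of 1.46. Between the partners, the substrate has taken up electron density at the saddle point, and the cyclopentadiene has given up electron density at the transition state.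

That leaves the lengths you asked about. The product has C3-C4 at 1.57 Å at the path's end and a C7-C5 distance of 1.57 Å at the product end. The computed saddle point shows C3-C4 at 2.19 Å. The guess of 2.24 Å for C3-C4 ended up 0.05 Å too long. Its partner bond at C7 appears as a C7-C5 distance of 2.21 Å in the transition state. The guess of 2.20 Å for C7-C5 was 0.01 Å too short. The carbonyl group on the alkene lies away from the diene (exo), and the other approach is not told here.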